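`FC(F)/[C:9](=[CH:4]\CCC[CH:5]=[CH2:8])[CH:2]=[CH2:6]`

In the structure as drawn, the reacting carbons carry hydrogens, with one exception among the atoms of the diene: a difluoromethyl group sits on C9, an internal carbon of the chain C4, C9, C2, C6. C4 also bears a tether of three methylene carbons that runs to C5, and C5 and C8 make up a terminal vinyl group. C6 and C8 are both methylene ends.

`FC(F)/[C:9](=[CH:4]\CCC[CH:5]=[CH2:8])[CH:2]=[CH2:6]>>FC(F)[C:9]1=[CH:2][CH2:6][CH2:8][C@@H:5]2CCC[C@H:4]21`

The step drawn here, read from left to right, is an intramolecular Diels-Alder reaction. C4-C5 and C6-C8 form in this step, C9-C2 rises to a double bond, and C4-C9, C2-C6 and C5-C8 drop to single bonds. The product as drawn holds a five-membered ring fused to a six-membered ring, and the saddle point discussed here is the trans one.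

From these structures alone, the forecaster reasoned that the difluoromethyl group on an internal diene carbon would neither speed nor hinder the reaction much. The unactivated vinyl group should make the pairing electronically ordinary. Preorganisation within the molecule and the gain of a five-membered ring were expected to ease the barrier, while the short tether and the trans-fused geometry were expected to raise it. For the reaction energy, the forecaster reasoned that trading two pi bonds for two single bonds and forming two rings should make the step exothermic. The trans fusion beside the double bond and the lost conjugation of the diene were expected to give part of that energy back.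

Here the level is ωB97M-V/def2-TZVP//B3LYP-D3(BJ)/def2-SVP in the gas phase, energies are told in electronic energy and a barrier is measured from the reactant at its lowest located minimum, save where something else is named. The calculation finds a barrier of 23.9 kcal/mol in electronic energy above the reactant at its lowest located minimum at ωB97M-V/def2-TZVP//B3LYP-D3(BJ)/def2-SVP in the gas phase. The blind forecast of 26.0 kcal/mol for the barrier in electronic energy above the reactant at its lowest located minimum at ωB97M-V/def2-TZVP//B3LYP-D3(BJ)/def2-SVP in the gas phase lies 2.1 kcal/mol over the calculated value.

That figure is one of several for the same saddle point. Zero-point energy is the vibrational energy that a molecule retains even in its lowest vibrational state. With that term included, the climb stands at a barrier of 24.5 kcal/mol in electronic energy with zero-point energy above the reactant at its lowest located minimum at ωB97M-V/def2-TZVP//B3LYP-D3(BJ)/def2-SVP in the gas phase. Next comes a barrier of 23.3 kcal/mol in enthalpy above the reactant at its lowest located minimum at ωB97M-V/def2-TZVP//B3LYP-D3(BJ)/def2-SVP in the gas phase. Free energy enters as a barrier of 26.7 kcal/mol in free energy (harmonic, 1 atm) above the reactant at its lowest located minimum at ωB97M-V/def2-TZVP//B3LYP-D3(BJ)/def2-SVP in the gas phase. Giving the low modes their own treatment yields a barrier of 26.1 kcal/mol in free energy (low modes after Grimme, 1 atm) above the reactant at its lowest located minimum at ωB97M-V/def2-TZVP//B3LYP-D3(BJ)/def2-SVP in the gas phase. A change of standard state brings a barrier of 26.7 kcal/mol in free energy (harmonic, 1 M) above the reactant at its lowest located minimum at ωB97M-V/def2-TZVP//B3LYP-D3(BJ)/def2-SVP in the gas phase. With the low modes handled as before, that change brings a barrier of 26.1 kcal/mol in free energy (low modes after Grimme, 1 M) above the reactant at its lowest located minimum at ωB97M-V/def2-TZVP//B3LYP-D3(BJ)/def2-SVP in the gas phase.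

The starting point of the count is a separate matter. The minimum at the reactant end of the path serves as a second zero, and from there the calculation has a barrier of 21.7 kcal/mol in electronic energy above the minimum at the reactant end of the path at ωB97M-V/def2-TZVP//B3LYP-D3(BJ)/def2-SVP in the gas phase.

The step ends with a -41.2 kcal/mol reaction energy in electronic energy between the reactant and the product, each at its lowest located minimum at ωB97M-V/def2-TZVP//B3LYP-D3(BJ)/def2-SVP in the gas phase. The blind forecast of -36.0 kcal/mol for the reaction energy in electronic energy between the reactant and the product, each at its lowest located minimum at ωB97M-V/def2-TZVP//B3LYP-D3(BJ)/def2-SVP in the gas phase lies 5.2 kcal/mol over the calculated value. The path has a -43.4 kcal/mol reaction energy in electronic energy between the minima at the two ends of the path at ωB97M-V/def2-TZVP//B3LYP-D3(BJ)/def2-SVP in the gas phase. The geometry calculation has a -39.2 kcal/mol reaction energy in electronic energy between the minima at the two ends of the path at B3LYP-D3(BJ)/def2-SVP in the gas phase.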